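Bonds to make and break in `C[CH:5]([N:1](N)N)[CH2:9][OH:7]>>C[CH:5]([OH:7])[CH2:9][N:1](N)N`: C9-N1 and C5-O7 form, C9-O7 and C5-N1 break. The class of this step gathers steps that start from one molecule, drawn from two public data sets and recomputed alike, in each of which, as here, a carbon-nitrogen bond forms, a carbon-oxygen bond forms, a carbon-nitrogen bond breaks and a carbon-oxygen bond breaks. Of a structure only the changing bonds, and which of them have an atom in common, decide on membership; 10 non-hydrogen atoms is the largest member's size. The reactant is a single neutral molecule with no formal charges, built on a chain of three carbons. One end of that chain is a methyl group, the middle carbon is C5 and the other end is C9. C5 bears the methyl group, one hydrogen and N1, and it is bonded to C9. C9 is a methylene carbon carrying O7, the oxygen of a primary alcohol, and O7 holds one hydrogen. N1 has no hydrogen: it is the central atom of a chain of three nitrogens, bonded to C5 and to two terminal amino nitrogens. The two reacting carbons are neighbours, and each holds one heteroatom. At the saddle point the reacting atoms C5, C9, N1 and O7 form a ring of four atoms. In the product `C[CH:5]([OH:7])[CH2:9][N:1](N)N` O7 is new on C5, now the carbon of a secondary alcohol, and N1 with its two amino nitrogens is new on C9. On geometries from B3LYP-D3(BJ)/def2-SVP throughout: electronic energies in the gas phase, with barriers from the minimum at the reactant end of the path. 90.4 kcal/mol at B3LYP-D3(BJ)/def2-SVP, 90.1 kcal/mol at ωB97M-V/def2-TZVP: this step's barrier moves by -0.3 kcal/mol between the two. In its class, 107 steps computed alike, the same change comes to +1.4 kcal/mol in the median and to between -1.9 kcal/mol and +6.9 kcal/mol in eight of ten: this step lies inside that span. The class moves by +1.4 kcal/mol in the median, by less than its allowance; on a single step the median may help or not; what carries over to a next step computed alike is the barrier at B3LYP-D3(BJ)/def2-SVP plus the class's median, with an allowance of 5.5 kcal/mol, as an estimate of the barrier at ωB97M-V/def2-TZVP: in the class itself that held for eight of ten or more of the steps. Taken as it is, this step's barrier at B3LYP-D3(BJ)/def2-SVP misses the one at ωB97M-V/def2-TZVP by 0.3 kcal/mol; with the median added it reads 91.8 kcal/mol and misses by 1.7 kcal/mol: within the allowance; on this step the median added makes the miss larger, not smaller. This step belongs to the 107 steps counted.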